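`CO[Si](OC)(OC)/[C:7](=[CH:9]/[CH:6]=[CH2:5])[CH:4]=[CH2:2]>>CO[Si](OC)(OC)[C:7]1=[CH:4][CH2:2][CH2:5][CH:6]=[CH:9]1`

`CC(=O)c1ccc(/[C:7](=[CH:9]/[CH:6]=[CH2:5])[CH:4]=[CH2:2])cc1>>CC(=O)c1ccc([C:7]2=[CH:4][CH2:2][CH2:5][CH:6]=[CH:9]2)cc1`

The pair shown is made of two reactions of a single class: each time, from left to right as drawn, a 6 pi electrocyclic ring closure.

The single change between the two structures is the group on C7: the trimethoxysilyl member carries there a silicon atom with three methoxy groups, and the 4-acetylphenyl member a benzene ring with an acetyl group para to the point of attachment. On the left-hand side of each reaction stands an open chain of six carbons, running C2, C4, C7, C9, C6, C5, with methylene ends at C2 and C5 and with double bonds at C4-C2, C9-C7 and C5-C6. On the right-hand side of each reaction stands a cyclohexadiene, with a six-membered ring of carbon atoms. The bond changes are the same for both members. The new bond is C5-C2, which joins the two ends of the chain and closes the ring. C4-C2 drops to a single bond, C9-C7 drops to a single bond, and C5-C6 drops to a single bond. C7-C4 rises to a double bond, and C6-C9 rises to a double bond. The changed group sits on C7 on both sides, an atom at which two of these bonds meet, C9-C7 and C7-C4. It stands off the new bond: C4 lies between C7 and C2, and C9 and C6 lie between C7 and C5.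

What is compared throughout is the electronic reaction energy in the gas phase; the four numbers rest on the structures optimised at B3LYP-D3(BJ)/def2-SVP; for both members the reaction energy is taken between the reactant and the product, each at its lowest located minimum, right-hand side less left-hand side; lower means more negative or less positive, and a lower member is named only where the two differ by more than 1.0 kcal/mol. Taken at B3LYP-D3(BJ)/def2-SVP, the reaction energy is -17.0 kcal/mol in the trimethoxysilyl member's case and -18.8 kcal/mol in the 4-acetylphenyl member's; the two differ by 1.8 kcal/mol, with the 4-acetylphenyl member the lower. At B3LYP-D3(BJ)/def2-TZVP the reaction energy of the trimethoxysilyl member is -14.6 kcal/mol and that of the 4-acetylphenyl member -15.6 kcal/mol; neither is named as the lower, since 1.0 kcal/mol is too close to call. Run the 4-acetylphenyl member's reaction forwards and the trimethoxysilyl member's backwards, on paper: the energy of that exchange is the 4-acetylphenyl member's reaction energy less the trimethoxysilyl member's. Putting B3LYP-D3(BJ)/def2-TZVP in place of B3LYP-D3(BJ)/def2-SVP shifts the trimethoxysilyl member's reaction energy by +2.4 kcal/mol and the 4-acetylphenyl member's by +3.2 kcal/mol; the difference reads -1.8 kcal/mol at B3LYP-D3(BJ)/def2-SVP and -1.0 kcal/mol at B3LYP-D3(BJ)/def2-TZVP and so changes by 0.8 kcal/mol. For 146 counted pairs from 97 reactions of the class, the median sizes are 3.2 kcal/mol for the shift of a reaction energy and 0.4 kcal/mol for the change of a difference; in eight pairs out of ten the change stays at 0.7 kcal/mol or less; a lower member can be named at B3LYP-D3(BJ)/def2-SVP in 101 pairs: at B3LYP-D3(BJ)/def2-TZVP the same member is lower in 77, the other in none, and the call is too close in 24; the pairs counted for the class include this pair. If a pair is a new one of this class, take the difference at B3LYP-D3(BJ)/def2-TZVP to be its value at B3LYP-D3(BJ)/def2-SVP: within 0.7 kcal/mol of that value eight times out of ten; the lower member stays the lower in 77 of 101 pairs that can be ranked; one reaction energy alone shifts by 3.2 kcal/mol in the median, at least double the 0.4 kcal/mol of a difference; agreement between the two settings is counted; the accuracy of either level is a separate matter. The rule, applied to this pair, misses by 0.8 kcal/mol, outside the 0.7 kcal/mol allowed; and a ranking is possible at B3LYP-D3(BJ)/def2-SVP (the 4-acetylphenyl member lower) but not at B3LYP-D3(BJ)/def2-TZVP.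

How often such an estimate holds was counted on some computed cases of the class; for further cases it may hold less often.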